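`CC[C:9]1=[CH:4][CH2:8][N:5]=[N:3][C@H:7]1c1ccccc1`

The question: when the group on C9 of this six-membered ring is changed, what happens to the barrier for losing dinitrogen, and which other quantities change from member to member?

The position that varies is C9, and the groups tried there are ethyl, methoxymethyl, chloro and fluoro. Their reactants are `CCC1=CCN=N[C@H]1c1ccccc1`, `COCC1=CCN=N[C@H]1c1ccccc1`, `ClC1=CCN=N[C@@H]1c1ccccc1` and `FC1=CCN=N[C@H]1c1ccccc1`. All four run the same reaction, written out here for the ethyl member: `CC[C:9]1=[CH:4][CH2:8][N:5]=[N:3][C@H:7]1c1ccccc1>>CC/[C:9]([CH:4]=[CH2:8])=[CH:7]\c1ccccc1.[N:5]#[N:3]`.

The ring consists of C9, C4, C8, N5, N3 and C7. A phenyl group sits on C7, one double bond joins C9 to C4, and another joins N5 to N3. Two bonds break, C8-N5 and C7-N3, and the ring opens at both places. The two nitrogen atoms leave as one molecule, and an open chain stays behind. Within that chain, C8-C4 rises to a double bond, C9-C7 rises to a double bond, and C4-C9 drops to a single bond. N3-N5 rises to a triple bond. The chain runs from C8 through C4 and C9 to C7 and on to the phenyl group, and the varied group stays on C9.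

Now for where the difference sits. C9 belongs to neither breaking bond. It is bonded directly to C7, one of the two carbons that part from nitrogen, and it is two bonds away from C8, the other one, through C4. As drawn, the members fall into two pairs. In the ethyl and methoxymethyl members, a carbon atom of the group is bonded to C9. In the chloro and fluoro members, a halogen atom stands directly on C9. All four share the ring, the phenyl group on C7 and the list of bonds that change.

Three things remain to be answered. How high is the barrier in each pair? What reaction energy does each member have? What do the two breaking bonds look like at the transition state?

For the energies, the level is ωB97M-V/def2-TZVP//B3LYP-D3(BJ)/def2-SVP in the gas phase and the energies are given in electronic energy, unless something else is named; a barrier is counted from the reactant at its lowest located minimum.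

For the pair with carbon on C9, the barrier in electronic energy above the reactant at its lowest located minimum at ωB97M-V/def2-TZVP//B3LYP-D3(BJ)/def2-SVP in the gas phase for the ethyl member, 12.1 kcal/mol, and that for the methoxymethyl member, 11.6 kcal/mol, are about the same. For the pair with a halogen on C9, the barrier in electronic energy above the reactant at its lowest located minimum at ωB97M-V/def2-TZVP//B3LYP-D3(BJ)/def2-SVP in the gas phase for the chloro member, 10.7 kcal/mol, and that for the fluoro member, 10.7 kcal/mol, are about the same. The four groups on C9 span a range of 1.4 kcal/mol between the lowest and the highest value of the barrier in electronic energy above the reactant at its lowest located minimum at ωB97M-V/def2-TZVP//B3LYP-D3(BJ)/def2-SVP in the gas phase in the series.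

The next quantity is the reaction energy, from each ring to its open chain and dinitrogen. The calculation lines up the members in rising order of the reaction energy in electronic energy between the separate, relaxed molecules of the two sides at ωB97M-V/def2-TZVP//B3LYP-D3(BJ)/def2-SVP in the gas phase: the fluoro member, -42.0 kcal/mol; the chloro member, -39.5 kcal/mol; the ethyl member, -36.5 kcal/mol, and the methoxymethyl member, -36.4 kcal/mol, about the same.

What distances do the two breaking bonds reach at the saddle point? In the optimised structures, the pair with carbon on C9 has 1.75 Å for C8-N5 and 1.91 Å for C7-N3 at the transition state of the ethyl member, and 1.72 Å for C8-N5 and 1.89 Å for C7-N3 at the transition state of the methoxymethyl member. The pair with a halogen on C9 has 1.70 Å for C8-N5 and 1.92 Å for C7-N3 at the transition state of the chloro member, and 1.66 Å for C8-N5 and 1.92 Å for C7-N3 at the transition state of the fluoro member.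

Distances can also be read alongside bond orders. By bond order is meant the Wiberg bond order in the IAO basis, at B3LYP-D3(BJ)/def2-SVP. As for the place of the saddle point on the path, the transition state is early in all four members.

How far has each breaking bond come, group by group? With ethyl on C9, C8-N5 has covered 33% of the way to its product bond order at the transition state of the ethyl member, and C7-N3 has covered 42% of the way to its product bond order. Turning to the methoxymethyl member, C8-N5 has covered 28% of the way to its product bond order at the transition state of the methoxymethyl member, and C7-N3 has covered 41% of the way to its product bond order. In the pair with a halogen, the chloro group gives this result: C8-N5 has covered 28% of the way to its product bond order at the transition state of the chloro member, and C7-N3 has covered 42% of the way to its product bond order. For the fluoro member, C8-N5 has covered 24% of the way to its product bond order at the transition state of the fluoro member, and C7-N3 has covered 42% of the way to its product bond order.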